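The forecaster pictured the cyano group pivoting on its carbon. In the reactant `[H]/N=C(\N)N[C:8](=C)[C:9]#[N:2]` the carbon C8 carries three things: a methylene end joined to it by a double bond, the nitrogen of a guanidine unit, and the cyano carbon C9, which is triply bonded to N2. In the product `[H]/N=C(\N)N[C:8](=C)[N+:2]#[C-:9]` the same two atoms are still joined to each other, but now N2 is attached to C8 and C9 is the free end, drawn with a formal negative charge next to a formally positive N2. Two bonds change: C8-C9 breaks and C8-N2 forms. Nothing else in the drawn skeleton is altered, and the guanidine unit and the methylene end appear unchanged on both sides of the arrow.

From these structures the forecaster reasoned that the two-atom unit would slide sideways across C8. It pictured a triangular arrangement in which C8 would be partly bonded to both ends of the migrating unit. The forecaster argued that such a shift should be costly, since the bond from C8 to carbon would have to be given up to a great extent before the bond to nitrogen could pay anything back. The forecaster thought that the guanidine nitrogen on C8 could push electron density toward that carbon. It reasoned that this push should steady the positive character that would develop on C8 as the migrating unit withdrew with the bonding electrons. The forecaster concluded that the barrier should be trimmed somewhat by this substituent. For the geometry, the forecaster expected both changing bonds to be stretched well beyond ordinary single-bond values, and it expected the two distances to be almost equal in a bridging arrangement. The forecaster judged that the product should be the poorer minimum, so that the transition state would lie past the midpoint, and it guessed a late one.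

The optimised saddle point is a first-order one, with a single imaginary frequency of 363i cm-1. The geometry of the triangle comes first. In the reactant minimum the calculation has a C8-C9 distance of 1.44 Å at the reactant end of the path, and the stretched bond shows a C8-C9 distance of 1.74 Å at the transition state. On this breaking bond, the forecast of 1.95 Å for C8-C9 came out 0.21 Å too long. The other edge of the triangle is the new bond, and the product minimum has a C8-N2 distance of 1.39 Å at the product end of the path. On the way there the saddle point has a C8-N2 distance of 1.76 Å at the transition state. The forecast of 2.00 Å for C8-N2 came out 0.24 Å too long.

How much of the bonding has been exchanged at this geometry is a question for bond orders, and here by bond order is meant the Wiberg bond order in the IAO basis, by charge the IAO charge, at B3LYP-D3(BJ)/def2-SVP. The analysis assigns a bond order of 0.54 for C8-C9 at the transition state and a bond order of 0.46 for C8-N2. Expressed as progress, C8-C9 stands at 50% of its change in bond order, and C8-N2 stands at 44% of its change in bond order. Over the pair, the two forming and breaking bonds have made 47% of their change in bond order on average. The same analysis returns a synchronicity of 0.93 at the transition state, and along the path the bonds change in one stage. As to where the saddle point lies between the two minima, the blind forecast that the transition state would be late does not hold: the transition state is central.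

What remains is the height of the saddle point. For the convention, energies are given in electronic energy at ωB97M-V/def2-TZVP//B3LYP-D3(BJ)/def2-SVP in the gas phase, unless something else is named, and a barrier is counted from the minimum at the reactant end of the path. The two minima are separated by a reaction energy of 18.6 kcal/mol in electronic energy between the minima at the two ends of the path at ωB97M-V/def2-TZVP//B3LYP-D3(BJ)/def2-SVP in the gas phase. For the climb to the triangle the computation yields a barrier in electronic energy above the minimum at the reactant end of the path at ωB97M-V/def2-TZVP//B3LYP-D3(BJ)/def2-SVP in the gas phase that comes to 52.2 kcal/mol. Set against this value, the blind forecast of 38.0 kcal/mol for the barrier in electronic energy above the minimum at the reactant end of the path at ωB97M-V/def2-TZVP//B3LYP-D3(BJ)/def2-SVP in the gas phase came out 14.2 kcal/mol too low.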